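The tert-butyl member is drawn as `CC(C)(C)[C:6]#[N+:1][CH2-:7].N#CC[N:2]=[CH2:8]>>CC(C)(C)[C:6]1=[N:1][CH2:7][N:2](CC#N)[CH2:8]1`. Its tert-butyl group sits on C6, the carbon triply bonded to N1; N1 carries the formal positive charge, and the methylene carbon C7 beyond it carries the formal negative charge. The second molecule, `[CH2:8]=[N:2]CC#N`, has a double bond between N2 and the methylene end C8, and a cyanomethyl group on N2. The 4-nitrophenyl member, `O=[N+]([O-])c1ccc([C:6]#[N+:1][CH2-:7])cc1.N#CC[N:2]=[CH2:8]>>N#CC[N:2]1[CH2:7][N:1]=[C:6](c2ccc([N+](=O)[O-])cc2)[CH2:8]1`, differs in one group: a 4-nitrophenyl group stands on C6 in place of the tert-butyl group. In both members C6-C8 forms and C7-N2 forms, a ring closes through C6, N1, C7, N2 and C8, and C8-N2 drops to a single bond. The varied group sits directly on an atom that acquires a new bond, and C7, an atom of the other new bond, lies two bonds away from C6.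

What does this exchange do to the barrier? What happens at each transition state to the bond on the changed carbon, and to the other new bond? How evenly do the two change, and where does the step end?

Energies are given in electronic energy at ωB97M-V/def2-TZVP//B3LYP-D3(BJ)/def2-SVP in the gas phase and a barrier is counted from the separated molecules, unless something else is named. In the calculation, going from the tert-butyl member to the 4-nitrophenyl member raises the barrier in electronic energy above the separated molecules at ωB97M-V/def2-TZVP//B3LYP-D3(BJ)/def2-SVP in the gas phase by 1.6 kcal/mol, from -0.3 kcal/mol to 1.3 kcal/mol.

The transition states come next. By bond order is meant the Wiberg bond order in the IAO basis, at B3LYP-D3(BJ)/def2-SVP. As to where each saddle point lies on the path, the transition state is early in both members. The bond on the changed carbon is C6-C8, and the bond at the other end of the forming ring is C7-N2, between the methylene carbon and the nitrogen that bears the cyanomethyl group. How far has each of them come in the two members? The two members are about the same in the mean share of their change in bond order that the two forming bonds have made, the share of its change in bond order that C6-C8 has made and the share of its change in bond order that C7-N2 has made, all at the transition state.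

How evenly do the two new bonds change within one member? The synchronicity at the transition state of the 4-nitrophenyl member, 0.81, is larger than that at the transition state of the tert-butyl member, 0.73.

The step ends at `CC(C)(C)[C:6]1=[N:1][CH2:7][N:2](CC#N)[CH2:8]1` and `N#CC[N:2]1[CH2:7][N:1]=[C:6](c2ccc([N+](=O)[O-])cc2)[CH2:8]1`, each with C6 double-bonded to N1 and with N2 bonded to both C7 and C8. For the energy of the whole step, the reaction energy in electronic energy between the separate, relaxed molecules of the two sides at ωB97M-V/def2-TZVP//B3LYP-D3(BJ)/def2-SVP in the gas phase for the tert-butyl member, -70.8 kcal/mol, and that for the 4-nitrophenyl member, -71.4 kcal/mol, are about the same.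

One comparison remains, at the geometry's own level. The barrier in electronic energy above the separated molecules at B3LYP-D3(BJ)/def2-SVP in the gas phase for the 4-nitrophenyl member, -2.0 kcal/mol, is higher than that for the tert-butyl member, -3.9 kcal/mol.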